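`C[C:9](C)([S@@+:8](c1ccco1)[CH2-:7])[CH3:3]>>c1coc([S:8][CH3:7])c1.C[C:9](C)=[CH2:3]`

`C[C:9](C)([S@@+:8](c1ccc(C#N)cc1)[CH2-:7])[CH3:3]>>N#Cc1ccc([S:8][CH3:7])cc1.C[C:9](C)=[CH2:3]`

The two reactions shown share their class: either one, taken from left to right as drawn, is an alpha',beta elimination of a free sulfonium ylide over five centres, the ylide carbon taking the beta hydrogen, giving an alkene and a sulfide.

The 2-furyl member and the 4-cyanophenyl member share the same reacting frame. Each left-hand side holds one molecule, a sulfonium ylide: S8, formally positive, carries C7, a formally negative methylene carbon, and C9, the quaternary carbon of a tert-butyl group. H3 stands on C3, a methyl carbon of that group. Each right-hand side holds two neutral molecules: a sulfide, in which S8 carries a methyl group made up of C7 and its hydrogens, H3 among them, and an alkene, in which C9 bears two methyl groups and the methylene carbon C3. The right-hand side has the new bond H3-C7, and C3-C9 rises to a double bond. H3-C3 breaks, and C9-S8 breaks.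

One group is changed, the ring substituent on S8. In the 2-furyl member it is a furan ring, bonded to S8 through the ring carbon next to the ring oxygen. In the 4-cyanophenyl member it is a benzene ring with a cyano group opposite the carbon bonded to S8. On the left-hand side this group sits on S8, an atom whose bond to C9 breaks; on the right-hand side it sits on S8 of the sulfide. The cyano group stands on the ring, away from every atom whose bonds change.

The reaction energies compared are electronic ones, for the gas phase; right-hand side less left-hand side, taken between the separate, relaxed molecules of the two sides: that is either member's reaction energy; the same structures, those optimised at B3LYP-D3(BJ)/def2-SVP, are used at both levels; reaction energies are ranked with their signs, the more negative being the lower, and not ranked at 1.0 kcal/mol or less apart.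

At B3LYP-D3(BJ)/def2-SVP, -32.8 kcal/mol is computed as the reaction energy of the 2-furyl member, -34.2 kcal/mol as that of the 4-cyanophenyl member, so that the 4-cyanophenyl member lies 1.4 kcal/mol lower.

At ωB97M-V/def2-TZVP the reaction energy of the 2-furyl member is -31.4 kcal/mol and that of the 4-cyanophenyl member -31.2 kcal/mol; neither is named as the lower, since 0.2 kcal/mol is too close to call.

The 4-cyanophenyl member's reaction energy less the 2-furyl member's equals the energy of an exchange on paper, in which the 4-cyanophenyl member's reaction runs forwards and the 2-furyl member's backwards.

From B3LYP-D3(BJ)/def2-SVP to ωB97M-V/def2-TZVP, +1.4 kcal/mol is the shift of the 2-furyl member's reaction energy and +3.0 kcal/mol that of the 4-cyanophenyl member's: the difference goes from -1.4 kcal/mol to +0.2 kcal/mol, a change of 1.6 kcal/mol.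

Within the class (45 counted pairs from 38 reactions), signs aside, the median is 1.8 kcal/mol for a reaction energy's shift and 0.7 kcal/mol for a difference's change, and 1.7 kcal/mol bounds the change in eight pairs out of ten; for the 33 pairs that can be ranked at B3LYP-D3(BJ)/def2-SVP, the ranking at ωB97M-V/def2-TZVP is the same in 26, reversed in 1 and too close to call in 6; this pair is one of the pairs counted for the class.

If a further pair from the class is to be judged, carry the difference at B3LYP-D3(BJ)/def2-SVP over unchanged; eight times out of ten the difference at ωB97M-V/def2-TZVP lies within 1.7 kcal/mol of that; the ranking is kept in 26 of 33 ranked pairs; one reaction energy alone shifts by 1.8 kcal/mol in the median, at least double the 0.7 kcal/mol of a difference; whether either level is right in itself, these counts do not say.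

For this pair the rule is off by 1.6 kcal/mol, a miss within the 1.7 kcal/mol that covers eight pairs in ten; and a ranking is possible at B3LYP-D3(BJ)/def2-SVP (the 4-cyanophenyl member lower) but not at ωB97M-V/def2-TZVP.

How often such an estimate holds was counted on some computed cases of the class; for further cases it may hold less often.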